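A: In `C(C)(C(c1[c:4](c(Br)c(c(C)c1)OC(=O)c1ccc(F)cc1)[O-:3])=O)C.C[CH2:9][Br:6]>>[c:4]1([O:3][CH2:9]C)c(C(=O)C(C)C)cc(C)c(c1Br)OC(=O)c1ccc(cc1)F.[Br-:6]`, O3 carries the negative charge and sits on the ring carbon C4. The two ring carbons next to C4 bear a bromine atom and a ketone group. C9 is a methylene carbon, and it carries a methyl group and Br6.

B: Which bonds must change?

A: O3-C9 forms and C9-Br6 breaks.

A: The change drawn is a displacement of halide from an alkyl halide by an aryloxide.

B: What is the barrier? Does it have one value? Which kind of energy are we quoting, and from where is it counted?

A: Let us put numbers on it: gas-phase electronic energy is meant, measured from the separate molecules, unless said otherwise. The neural network potential OrbMol v2 provided geometries and energies. For this step the calculation finds a barrier of 9.5 kcal/mol, in electronic energy, above the separated molecules. The barrier rests on one initial conformer.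

B: What happens on going to free energy, and how are the low modes treated?

A: In the treatment after Grimme, the entropy of each vibration lies between that of a harmonic oscillator and that of a free rotor, and the softer the vibration, the closer it comes to the rotor, while zero-point energy and enthalpy stay harmonic. The barrier from the separated molecules grows by 12.7 kcal/mol when free energy (298 K and 1 atm, Grimme's treatment of low modes) replaces electronic energy. The step then carries a barrier of 22.2 kcal/mol, in free energy, above the isolated molecules.

B: Both of those values use one zero. What if the count begins at the minimum that the two partners form together?

A: There this step has a barrier of 19.9 kcal/mol, in electronic energy, above the complex of both partners. The electronic barrier is 10.4 kcal/mol higher from the complex of the two partners than from the separated molecules.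

B: And the free-energy value on that count?

A: The calculation places it at a barrier of 20.3 kcal/mol, in free energy, above the two partners' complex. The potential was fitted to ωB97M-V with def2-TZVPD.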